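Which bonds have to be made and broken in `COC(=O)C[N+:8](=[CH2:6])[O-:1].N#CC[CH:9]=[CH2:3]>>COC(=O)C[N:8]1[CH2:6][C@@H:9](CC#N)[CH2:3][O:1]1`, and how high is the barrier of this step?

As drawn, from left to right, this step is a 1,3-dipolar cycloaddition of a nitrone to an alkene.

C6-C9 and O1-C3 are the two bonds that have to be made, and each joins one molecule to the other. Nothing in the drawing is cut apart: C6-N8 drops to a single bond, C9-C3 drops to a single bond, and N8-O1 is drawn as a single bond on both sides of the arrow.

Take the nitrone. C6 is a methylene end, carrying two hydrogens and double-bonded to N8. N8 carries the formal positive charge, and O1, bonded to N8 alone, carries the formal negative charge. The third substituent on N8 is a methylene carbon bonded to a methyl ester group, and this arm stands outside the bonds that change.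

The alkene has its double bond between C9 and C3. C3 is the terminal methylene end, with two hydrogens. C9 bears one hydrogen and a cyanomethyl group, which is a methylene carbon bonded to a cyano group.

The drawing also fixes which ends meet: C6 of the nitrone bonds to C9, the substituted end of the alkene, and O1 bonds to C3, the unsubstituted end. The product holds a saturated ring of five atoms, running N8, C6, C9, C3, O1 and back to N8. N8 and O1 are now neutral, N8 still bears the ester arm, and C9 bears the cyanomethyl group with a defined configuration as drawn.

The geometries come from B3LYP-D3(BJ)/def2-SVP; the barriers, electronic energies in the gas phase, count from the separated molecules. The barrier of this step: 3.5 kcal/mol at B3LYP-D3(BJ)/def2-SVP; 9.9 kcal/mol at B3LYP-D3(BJ)/def2-TZVP; the move, +6.4 kcal/mol. In its class, 299 steps computed alike, the same change comes to +5.5 kcal/mol in the median and to between +4.3 kcal/mol and +6.6 kcal/mol in eight of ten: this step lies inside that span. What to allow for on a next step of this class computed alike: 1.2 kcal/mol around the barrier at B3LYP-D3(BJ)/def2-SVP with the class's median added, as in eight of ten or more of these steps. On this step itself 3.5 kcal/mol with the median added gives 9.0 kcal/mol, 0.9 kcal/mol from the 9.9 kcal/mol at B3LYP-D3(BJ)/def2-TZVP: within that allowance.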